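For the step `COC(=O)[C:8]#[N+:7][N-:2]C.C1C[C:1](=[O:3])C1>>COC(=O)[C:8]1=[N:7][N:2](C)[C:1]2(CCC2)[O:3]1`, which bonds change, how far has each come at the transition state, and how high is the barrier?

C8-O3 and N2-C1 have to form, and these are the two new bonds of the step. Nothing has to break outright, but two drawn bonds change in multiplicity: C8-N7 is triple on the left and double on the right, and O3-C1 drops to a single bond. As drawn, from left to right, this step is a 1,3-dipolar cycloaddition of a nitrile imine to a carbonyl group. Partner A is `C[N-:2][N+:7]#[C:8]C(=O)OC`, which bears N2, N7 and C8, and partner B is `[O:3]=[C:1]1CCC1`, which bears C1 and O3.

Now the groups on the reacting atoms. In partner A, N7 stands between C8 and N2 and carries the formal positive charge, while N2 carries the formal negative charge and a methyl group. C8 bears the ester group. In partner B, C1 is the carbonyl carbon and a member of a four-membered ring. C8, N7, N2, C1 and O3 close a five-membered ring, so C1 ends as a spiro centre shared by both rings. The product bears no formal charges.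

This leaves several questions open. How long are the new bonds at the transition state? Which of them has come further? Which partner gives up electrons? What does it cost to bend each partner into shape?

At the transition state the five reacting atoms form a ring, and the optimised structure has lengths of 2.01 Å for C8-O3 and 2.25 Å for N2-C1 at the transition state. The product has C8-O3 at 1.37 Å at the product end of the path and N2-C1 at 1.47 Å.

For the progress of the bonds, charges are IAO charges and bond orders are Wiberg bond orders in the IAO basis, at B3LYP-D3(BJ)/def2-SVP. The bond order of C8-O3 at the transition state, 0.27, and that of N2-C1, 0.25, are about the same. At the transition state, C8-O3 and N2-C1 are about equally far along. The two forming bonds have made 26% of their change in bond order on average at the transition state, and the transition state is early. Within the partners, the same structure has a bond order of 1.98 for C8-N7 at the transition state, a bond order of 1.62 for O3-C1 and a bond order of 1.45 for N2-N7. The path runs in one stage.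

Next comes the flow of electrons. Partner A has given up 0.05 e of charge at the transition state, and partner B has taken up 0.05 e of charge at the transition state.

Energies come into the answer from here on, and unless something else is named, an energy here is an electronic energy at ωB97X-D/def2-TZVP on geometries from B3LYP-D3(BJ)/def2-SVP in the gas phase, and a barrier is counted from the complex of the two partners. For the frontier orbitals, the gap from the HOMO of partner B to the LUMO of partner A at B3LYP-D3(BJ)/def2-SVP, 5.5 eV, is smaller than the gap from the HOMO of partner A to the LUMO of partner B at B3LYP-D3(BJ)/def2-SVP, 5.8 eV.

Bending each partner into shape has its price, and the electronic distortion energy of partner A at B3LYP-D3(BJ)/def2-SVP in the gas phase, 17.4 kcal/mol, is larger than that of partner B, 5.2 kcal/mol. Between the two partners the calculation has an electronic interaction energy of -16.7 kcal/mol between the two distorted partners at the transition state at B3LYP-D3(BJ)/def2-SVP in the gas phase.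

How high is the barrier? The calculation puts the climb at a 19.4 kcal/mol barrier in electronic energy above the complex of the two partners at ωB97X-D/def2-TZVP//B3LYP-D3(BJ)/def2-SVP in the gas phase.

Where does the step end? The path closes on the product with a -42.0 kcal/mol reaction energy in electronic energy between the minima at the two ends of the path at ωB97X-D/def2-TZVP//B3LYP-D3(BJ)/def2-SVP in the gas phase.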